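Question: in the step `O=[S@@:5](c1cc(F)cc(F)c1)[O:7][CH2:4][C:2]#[CH:3]>>O=[S:5](c1cc(F)cc(F)c1)([CH:3]=[C:2]=[CH2:4])=[O:7]`, which bonds change, and what does the calculation give for its barrier?

C3-S5 has to be made and C4-O7 has to be broken. The step drawn here, read from left to right, is a [2,3] rearrangement of a propargyl sulfinate to an allenyl sulfone. In the reactant `[CH:3]#[C:2][CH2:4][O:7][S@@:5](=O)c1cc(F)cc(F)c1`, S5 bears a difluorophenyl ring, a doubly bonded oxygen and O7, which links it to the propargyl chain. O7 is bonded to the methylene carbon C4, C4 to C2, and C2 by a triple bond to C3, the terminal carbon with one hydrogen. The two fluorines stand on the ring positions meta to the carbon that bears S5. At the saddle point S5, O7, C4, C2 and C3 form a ring of five atoms. O7-S5 rises to a double bond, C2-C4 rises to a double bond, and C3-C2, drawn triple in the reactant, is drawn double in the product. The product `[CH2:4]=[C:2]=[CH:3][S:5](=O)(=[O:7])c1cc(F)cc(F)c1` has S5 bonded to C3 and to two doubly bonded oxygens, C3 carrying one hydrogen, and C4 standing as the terminal methylene of the new allene chain.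

On geometries from B3LYP-D3(BJ)/def2-SVP throughout: electronic energies in the gas phase, with barriers from the reactant at its lowest located minimum. From B3LYP-D3(BJ)/def2-SVP to B3LYP-D3(BJ)/def2-TZVP this step's barrier goes from 33.1 kcal/mol to 27.0 kcal/mol: by -6.1 kcal/mol. The moves of 85 steps computed alike in its class have the median -6.2 kcal/mol; eight of ten of those steps lie between -7.2 kcal/mol and -5.6 kcal/mol: this step lies inside that span. The B3LYP-D3(BJ)/def2-TZVP barrier of a next step computed alike is estimated from its B3LYP-D3(BJ)/def2-SVP barrier by adding the class's median, and 1.0 kcal/mol is the allowance: it held in eight of ten or more of these steps. Left as they are, this step's two barriers are 6.1 kcal/mol apart; counting the median in, the sum is 26.9 kcal/mol, the distance 0.1 kcal/mol: within the allowance. This step belongs to the 85 steps counted.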